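`Cl[C:9]#[N+:8][N-:5]c1ccccc1.CO[C:4]#[CH:1]`

I need two new bonds, C9-C4 and N5-C1. Here is the reaction that makes them: `Cl[C:9]#[N+:8][N-:5]c1ccccc1.CO[C:4]#[CH:1]>>CO[c:4]1[c:9](Cl)[n:8][n:5](-c2ccccc2)[cH:1]1`. The step drawn here, read from left to right, is a 1,3-dipolar cycloaddition of a nitrile imine to an alkyne.

I start on the left. C9 carries the chlorine and is drawn triple to N8. N8 is bonded to C9 and to N5. N8 has the formal positive charge and N5 the formal negative one. N5 also carries the phenyl ring. Now the alkyne. C4 carries the methoxy group through its oxygen, and C1 carries a hydrogen. C4-C1 is drawn triple.

I go to the right side. The product has a ring of five atoms. I walk round it and read C9, N8, N5, C1, C4. C9, N8 and N5 come from the left structure, C4 and C1 from the alkyne. The chlorine stays on C9. The methoxy group stays on C4. The phenyl ring stays on N5. The hydrogen stays on C1. C9-N8 and C4-C1 are drawn as ring bonds on the right, and N8-N5 lies in the same ring. So the ends of the chain, C9 and N5, are the two atoms that take up the alkyne.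

That much I can read off the drawing. Energies I cannot read off, so I turn to the calculation. The level is B3LYP-D3(BJ)/def2-SVP in the gas phase, the energies are given in electronic energy and a barrier is counted from the complex of the two partners, unless something else is named. Bond orders are Wiberg bond orders in the IAO basis.

How high is the barrier of this step? In the calculation the step has an 8.3 kcal/mol barrier in electronic energy above the complex of the two partners at B3LYP-D3(BJ)/def2-SVP in the gas phase, and beside it stands a 10.0 kcal/mol barrier in electronic energy above the complex of the two partners at ωB97M-V/def2-TZVP//B3LYP-D3(BJ)/def2-SVP in the gas phase.

Where on the path does the transition state lie? The transition state is reached at 17% of the stretch of the path in which the bonds change.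

How far have the two forming bonds come at that point? At the transition state the two forming bonds stand, on average, at 13% of their change in bond order; under 40% counts as early and over 60% as late, so it is early; the per cent of the stretch measures something else, the place on the way. Along the path the bonds change in one stage.

I turn to C9-C4 and N5-C1. What do they measure further along? 24% of the way along the stretch of the path in which the bonds change, the electronic energy at B3LYP-D3(BJ)/def2-SVP in the gas phase lies 7.8 kcal/mol above the complex of the two partners; C9-C4 measures 2.22 Å (bond order 0.28), N5-C1 measures 2.55 Å (0.19).

And what do C9-C4 and N5-C1 measure at a point further on? 74% of the way along that stretch, the energy lies at -46.6 kcal/mol; C9-C4 measures 1.53 Å (bond order 1.03), N5-C1 measures 1.91 Å (0.83).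

At 74% of that stretch the path is not yet at its end: the energy there lies 64.0 kcal/mol above the minimum at the product end of the path. The calculation gives a reaction energy that comes to -110.6 kcal/mol in electronic energy between the minima at the two ends of the path at B3LYP-D3(BJ)/def2-SVP in the gas phase.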